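What barrier does this step have at each level of theory, and how far apart do those numbers lie?

Begin with the ring of six reacting atoms at the saddle point, an exo saddle point of this reaction: `F[C:1]([CH:3]=[CH2:4])=[CH2:2].CS[C:5]1=[CH:8]C(=O)C=CC1=O>>CS[C@@:5]12C(=O)C=CC(=O)[C@@H:8]1[CH2:2][C:1](F)=[CH:3][CH2:4]2`. As drawn, from left to right, this step is a Diels-Alder reaction. Walk round that ring and read the labels. C2, C1, C3 and C4 form the four-carbon chain of the smaller molecule, with fluorine on C1. C5 and C8 are the two carbons of a double bond in the other molecule, whose ring holds two carbonyl groups, and C5 carries a sulfur atom with its methyl group. Two bonds form, C4-C5 and C2-C8. C1-C2, C4-C3 and C5-C8 each drop to a single bond, and C3-C1 rises to a double bond. The product has a new six-membered ring, fused at C5 and C8 to the ring with the carbonyl groups.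

The saddle point and the minima on both sides were optimised at B3LYP-D3(BJ)/def2-SVP, and each further level is a single point on those geometries. Three questions are open. How high is the barrier at each level? What reaction energy does each level give? How large is the shift from the geometry's own level?

Unless something else is named, an energy here is an electronic energy at B3LYP-D3(BJ)/def2-SVP in the gas phase and a barrier is counted from the separated molecules. On this footing the step has a barrier of 10.0 kcal/mol in electronic energy above the separated molecules at B3LYP-D3(BJ)/def2-SVP in the gas phase. A single point with another basis set gives a barrier of 10.3 kcal/mol in electronic energy above the separated molecules at B3LYP-D3(BJ)/6-31G(d)//B3LYP-D3(BJ)/def2-SVP in the gas phase. The next single point brings a barrier of 10.9 kcal/mol in electronic energy above the separated molecules at PBE0-D3(BJ)/def2-TZVP//B3LYP-D3(BJ)/def2-SVP in the gas phase. Then come two single points that share one functional, and the first of them has a barrier of 14.0 kcal/mol in electronic energy above the separated molecules at ωB97X-D/def2-SVP//B3LYP-D3(BJ)/def2-SVP in the gas phase. The second has a barrier of 18.0 kcal/mol in electronic energy above the separated molecules at ωB97X-D/def2-TZVP//B3LYP-D3(BJ)/def2-SVP in the gas phase.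

Now the reaction energies, in the same order of levels. The geometry's own level gives a -41.3 kcal/mol reaction energy in electronic energy between the separate, relaxed molecules of the two sides at B3LYP-D3(BJ)/def2-SVP in the gas phase. Its neighbour with the other basis set gives a -40.1 kcal/mol reaction energy in electronic energy between the separate, relaxed molecules of the two sides at B3LYP-D3(BJ)/6-31G(d)//B3LYP-D3(BJ)/def2-SVP in the gas phase. The next single point brings a -44.4 kcal/mol reaction energy in electronic energy between the separate, relaxed molecules of the two sides at PBE0-D3(BJ)/def2-TZVP//B3LYP-D3(BJ)/def2-SVP in the gas phase. The pair that shares one functional starts with a -49.8 kcal/mol reaction energy in electronic energy between the separate, relaxed molecules of the two sides at ωB97X-D/def2-SVP//B3LYP-D3(BJ)/def2-SVP in the gas phase. Its second member has a -41.5 kcal/mol reaction energy in electronic energy between the separate, relaxed molecules of the two sides at ωB97X-D/def2-TZVP//B3LYP-D3(BJ)/def2-SVP in the gas phase.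

Now the shifts in the barrier, again in that order. With B3LYP-D3(BJ)/def2-SVP as the reference, B3LYP-D3(BJ)/6-31G(d)//B3LYP-D3(BJ)/def2-SVP moves the barrier, counted from the separated molecules, by no more than 0.3 kcal/mol, in electronic energy in the gas phase: the two values count as about the same. For the next level, with B3LYP-D3(BJ)/def2-SVP as the reference, PBE0-D3(BJ)/def2-TZVP//B3LYP-D3(BJ)/def2-SVP moves the barrier, counted from the separated molecules, by no more than 0.9 kcal/mol, in electronic energy in the gas phase: the two values count as about the same. In the pair that shares one functional, with B3LYP-D3(BJ)/def2-SVP as the reference, ωB97X-D/def2-SVP//B3LYP-D3(BJ)/def2-SVP gives a barrier, counted from the separated molecules, that is 4.0 kcal/mol higher, in electronic energy in the gas phase. For the second of that pair, with B3LYP-D3(BJ)/def2-SVP as the reference, ωB97X-D/def2-TZVP//B3LYP-D3(BJ)/def2-SVP gives a barrier, counted from the separated molecules, that is 8.0 kcal/mol higher, in electronic energy in the gas phase.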